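`[H]/[N:8]=[CH:6]/OC.O[CH2:2][CH2:1][OH:9]>>CO[CH:6]([NH2:8])[CH2:2]O.[O:9]=[CH2:1]`

A diol with two methylene carbons, each bearing a hydroxyl group, meets an imine whose carbon bears a methoxy group. As drawn, C2-C6 and H9-N8 form, while C2-C1 and O9-H9 break, and formaldehyde leaves. Is the methylene carbon that changes its carbon partner at its most negative at the transition state, of the three places along the path?

In the names used from here on, partner A is `O[CH2:2][CH2:1][OH:9]`, which bears C1, C2, H9 and O9, and partner B is `[H]/[N:8]=[CH:6]/OC`, which bears C6 and N8. In the calculation, at either end of the path the molecules lie side by side in one complex.

Atom by atom, the IAO charge, at B3LYP-D3(BJ)/def2-SVP, in e at the reactant end of the path, then at the transition state, then at the product end: C2 -0.03, -0.21, -0.04; C1 -0.04, 0.06, 0.17; O9 -0.57, -0.52, -0.36; H9 0.32, 0.27, 0.25; N8 -0.49, -0.46, -0.56; C6 0.24, 0.24, 0.18.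

C2 is the methylene carbon of the diol that keeps its hydroxyl group and is joined to the imine carbon in the product. The calculation finds that at the transition state C2 is more negative than at the reactant end of the path, by 0.18 e, and than at the product end, by 0.17 e.

Bond by bond, the Wiberg order (IAO basis, at B3LYP-D3(BJ)/def2-SVP) at the reactant end of the path, the transition state, the product end: C2-C6 0.00, 0.33, 0.96; H9-N8 0.13, 0.80, 0.89; C2-C1 0.99, 0.37, 0.00; O9-H9 0.75, 0.09, 0.00; C1-O9 0.98, 1.54, 1.92; C6-N8 1.81, 1.31, 1.05.

Over the bonds that form or break (C2-C6, H9-N8, C2-C1 and O9-H9), and not over those that only change their order, the synchronicity at the transition state comes to 0.81; at 1 all of them would have gone through the same share of their change in bond order.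

The reacting atoms form a ring of six atoms at the transition state, and the carbon-carbon bond of the diol and one of its hydroxyl groups both lie in that ring. As for the distortion of each molecule, to reach its shape at the transition state partner A needs 144.4 kcal/mol of electronic energy and partner B 13.9 kcal/mol at B3LYP-D3(BJ)/def2-SVP in the gas phase: the larger part of the distortion is partner A's. Beside this stands an electronic interaction energy of -103.2 kcal/mol between the two distorted partners at the transition state at B3LYP-D3(BJ)/def2-SVP in the gas phase.

The Wiberg orders of an atom's own changing bonds, summed at the reactant end of the path, then at the transition state, then at the product end: C2 (C2-C6 and C2-C1): 0.99, 0.70, 0.96, with its lowest value at the transition state.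

Of every 100 named atoms, in the steps computed for this set as this one was, that have two or more changing bonds and are more negative at the transition state than at either end of the path, the sum of these bonds' orders is lowest at the transition state, by 0.10 or more against both ends, in 95, neither lowest nor highest by that much in 5, and highest in 0; C2 is one of the 95 with the lowest sum at the transition state.

For the step in which the imine carbon takes up the hydroxymethyl group, the computed result is a 68.2 kcal/mol barrier in electronic energy above the separated molecules at ωB97M-V/def2-TZVP//B3LYP-D3(BJ)/def2-SVP in the gas phase.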